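Exam question: how does this rearrangement run from its reactant to its product, bond by bond?

Answer: the reaction as drawn is `C=[C:4]=[C:3](C)[CH:1](C)[CH:9]=O>>C=[C:4]([CH:9]=O)/[C:3](C)=[CH:1]\C`. On the left, C1 carries a hydrogen, a methyl group and the formyl carbon C9, and it is joined to C3 by a single bond. C3 carries the second methyl group and is joined to C4 by a double bond. C4 carries no hydrogen and no substituent: it is the central carbon of two cumulated double bonds, the other one leading to a methylene end. C9 bears its own hydrogen and its oxygen, and these stay on C9 on both sides of the arrow.

On the right, the formyl carbon stands on C4, next to the methylene end. C1 still holds its hydrogen and its methyl group, and C3 still holds its methyl group. Setting the two sides against each other gives the list of changes. C4-C9 forms and C9-C1 breaks. C3-C1 rises to a double bond, and C4-C3 drops to a single bond. The formyl group has therefore moved from C1 to C4, across C3. In the calculation, the reacting atoms C1, C3, C4 and C9 form a ring of four atoms at the transition state.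

Three questions remain open. Where on the path does the transition state lie? How high is it? Do C4-C9 and C9-C1 change together or one after the other?

Two conventions apply to everything below. Energies are given in electronic energy at B3LYP-D3(BJ)/def2-SVP in the gas phase, unless something else is named, and a barrier is counted from the minimum at the reactant end of the path. The bond orders are of Wiberg's kind, in the IAO basis and the charges are IAO charges.

The atom to watch is C9, with its two neighbours in the ring, C4 and C1. At 1% of the stretch of the path in which the bonds change the electronic energy at B3LYP-D3(BJ)/def2-SVP in the gas phase is 18.5 kcal/mol above the minimum at the reactant end of the path, with C4-C9 at 2.40 Å (bond order 0.08), C9-C1 at 1.57 Å (0.91).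

Now for the position of the saddle point along the path. The transition state comes at 38% of the stretch of the path in which the bonds change, and judged by how far the bond changes have come, the transition state is central.

How high does the saddle point stand? The calculation gives a barrier in electronic energy above the minimum at the reactant end of the path at B3LYP-D3(BJ)/def2-SVP in the gas phase that comes to 52.8 kcal/mol. Beside it stands a barrier in electronic energy above the minimum at the reactant end of the path at ωB97M-V/def2-TZVP//B3LYP-D3(BJ)/def2-SVP in the gas phase that comes to 54.1 kcal/mol.

How are the two changes at C9 ordered? Along the path C9-C1 and C4-C9 change together. How many stages does the path have? The path has a single stage.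

Beyond the saddle point, look again at C9 and at its distances to C4 and C1. At 75% of the stretch of the path in which the bonds change the electronic energy at B3LYP-D3(BJ)/def2-SVP in the gas phase is 18.2 kcal/mol above the minimum at the reactant end of the path, with C4-C9 at 1.56 Å (bond order 0.90), C9-C1 at 2.44 Å (0.09). At 75% of that stretch the path is not yet at its end: the energy there lies 33.0 kcal/mol above the minimum at the product end of the path. This step has a reaction energy in electronic energy between the minima at the two ends of the path at B3LYP-D3(BJ)/def2-SVP in the gas phase that comes to -14.8 kcal/mol.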